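Two bonds have to be made in `COC/[CH:3]=[S+:9]/[O-:8].COC(=O)C[C:1]#[CH:6]>>COC[C@H:3]1[S:9][O:8][C:1](CC(=O)OC)=[CH:6]1`: C3-C6 and O8-C1. C3-S9 drops to a single bond. C1-C6 is a triple bond in the alkyne and a double bond in the product. C3 carries the methoxymethyl group and one hydrogen, C1 carries the side chain with the methyl ester, and C6 carries one hydrogen. The drawn product is a ring of five atoms, running C3, S9, O8, C1, C6, and C3 ends up as a stereocentre.

As drawn, from left to right, this step is a 1,3-dipolar cycloaddition of a sulfine (a thiocarbonyl oxide) to an alkyne. This sulfine has two forms, and this step starts from the one with the larger group on carbon across from the oxygen; its barrier and reaction energy count from that form alone.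

How high is the barrier to this ring? And how far does that figure move with the kind of energy quoted, or with the place where the count starts? What follows is electronic energy at ωB97M-V/def2-TZVP on geometries from B3LYP-D3(BJ)/def2-SVP in the gas phase, with each barrier counted from the separated molecules, wherever nothing else is named. The calculation puts the climb to the saddle point at a barrier that comes to 18.7 kcal/mol in electronic energy above the separated molecules at ωB97M-V/def2-TZVP//B3LYP-D3(BJ)/def2-SVP in the gas phase.

Now take the kinds of energy one at a time. Zero-point energy comes in with a barrier that comes to 19.7 kcal/mol in electronic energy with zero-point energy above the separated molecules at ωB97M-V/def2-TZVP//B3LYP-D3(BJ)/def2-SVP in the gas phase. Enthalpy brings a barrier that comes to 19.2 kcal/mol in enthalpy above the separated molecules at ωB97M-V/def2-TZVP//B3LYP-D3(BJ)/def2-SVP in the gas phase. The next rung is free energy, with a barrier that comes to 32.4 kcal/mol in free energy (harmonic, 1 atm) above the separated molecules at ωB97M-V/def2-TZVP//B3LYP-D3(BJ)/def2-SVP in the gas phase.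

Grimme's treatment of low modes gives each vibration an entropy between that of a harmonic oscillator and that of a free rotor, closer to the rotor the softer the vibration, while zero-point energy and enthalpy stay harmonic. Treated that way, the saddle point stands at a barrier that comes to 33.5 kcal/mol in free energy (low modes after Grimme, 1 atm) above the separated molecules at ωB97M-V/def2-TZVP//B3LYP-D3(BJ)/def2-SVP in the gas phase. A change of standard state brings a barrier that comes to 30.5 kcal/mol in free energy (harmonic, 1 M) above the separated molecules at ωB97M-V/def2-TZVP//B3LYP-D3(BJ)/def2-SVP in the gas phase. The same change on the low-mode figure brings a barrier that comes to 31.6 kcal/mol in free energy (low modes after Grimme, 1 M) above the separated molecules at ωB97M-V/def2-TZVP//B3LYP-D3(BJ)/def2-SVP in the gas phase.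

Up to here the count has started from the two molecules apart. The two partners also form a complex, and that gives a second place to start. Going back to bare electronic energy, the calculation has a barrier that comes to 27.1 kcal/mol in electronic energy above the complex of the two partners at ωB97M-V/def2-TZVP//B3LYP-D3(BJ)/def2-SVP in the gas phase. The free-energy figure from that start is a barrier that comes to 28.9 kcal/mol in free energy (harmonic, 1 atm) above the complex of the two partners at ωB97M-V/def2-TZVP//B3LYP-D3(BJ)/def2-SVP in the gas phase. How far apart do the two starting points lie? Counted from the complex of the two partners the barrier in electronic energy at B3LYP-D3(BJ)/def2-SVP in the gas phase is 12.0 kcal/mol higher than counted from the separated molecules. One caution: in a basis of this size each partner borrows the other's basis functions once the two are close, which lowers the complex and the transition state by a few kcal/mol against the separated molecules (basis-set superposition).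

Where does the step lead? The ring closure shows a -56.3 kcal/mol reaction energy in electronic energy between the minima at the two ends of the path at B3LYP-D3(BJ)/def2-SVP in the gas phase. The same ring closure shows a -46.9 kcal/mol reaction energy in electronic energy between the minima at the two ends of the path at ωB97M-V/def2-TZVP//B3LYP-D3(BJ)/def2-SVP in the gas phase.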